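All the forecaster had was the drawing, the list of bonds that change, the level, the medium and the question asked. What it could not see was any number from the calculation. Here is the drawing: `Cl[B:8](Cl)[CH2:6]/[CH:2]=[CH:5]/c1ccc(Br)cc1>>Cl[B:8](Cl)[C@@H:5](c1ccc(Br)cc1)[CH:2]=[CH2:6]`. As drawn, from left to right, this step is a 1,3-borotropic shift of an allylboron compound.

Start with what the structures show. On the left, B8 carries two chlorines and is bound to C6. C6 is joined to C2, C2 is double bonded to C5, and C5 carries the bromophenyl ring. On the right, B8 is bound to C5 and the chain ends in a vinyl group. B8-C5 forms and B8-C6 breaks, while C6-C2 rises to a double bond and C2-C5 drops to a single bond. The ring with its bromine and the two chlorines stay as drawn on both sides.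

The forecaster reasoned that the empty orbital on B8 could overlap with the pi system. It pictured a compact, cyclic transition state with boron bridging C6 and C5. It expected the shift to go easily because the accepting orbital on boron would already be in place. The two chlorines should feed lone-pair density into that orbital and dull its pull, which should push the barrier up. The forecaster reasoned that the conjugation of the aryl group with C2-C5 would fade on the way up, which should add to the barrier as well. It expected the built-in symmetry of the shift to keep the transition state central. Both boron-carbon distances should stretch past a normal single bond and stop short of full separation, with the forming bond to C5 shorter than the breaking bond to C6.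

Now the calculation. It locates a saddle point with a single imaginary frequency of 361i cm-1. The path has a single stage. Of the stretching of the two forming and breaking bonds in the imaginary mode, B8-C6 makes up 69%.

Take the bond that boron leaves. The reactant has a B8-C6 distance of 1.57 Å at the reactant end of the path, and the saddle point has a B8-C6 distance of 1.90 Å at the transition state; the forecast of 2.25 Å for B8-C6 came out 0.35 Å too long. The bond that boron makes stands at a B8-C5 distance of 1.76 Å. The forecast of 2.15 Å for B8-C5 came out 0.39 Å too long. B8-C6 at the transition state, 1.90 Å, is longer than B8-C5, 1.76 Å. Boron finishes with a B8-C5 distance of 1.58 Å at the product end of the path.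

Bond orders come next, and the bond orders are of Wiberg's kind, in the IAO basis and the charges are IAO charges, at B3LYP-D3(BJ)/def2-SVP. The two bonds to boron show a B8-C5 bond order of 0.63 at the transition state and a B8-C6 bond order of 0.52. Along the carbon chain the saddle point has a C6-C2 bond order of 1.35 and a C2-C5 bond order of 1.16. B8-C5 has covered 65% of the way to its product bond order, and B8-C6 has covered 48% of the way to its product bond order. At the transition state, B8-C6 is less advanced than B8-C5. The two forming and breaking bonds have made 57% of their change in bond order on average at the transition state. As for the look of the saddle point, the blind forecast that the transition state would be central holds: this is a central transition state.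

Charges can be followed atom by atom. Boron shows B8 with a charge of 0.19 e at the reactant end of the path, and then B8 with a charge of 0.14 e at the transition state. The carbon that boron leaves shows C6 with a charge of -0.40 e at the reactant end of the path, and then C6 with a charge of -0.30 e at the transition state. The carbon that receives boron shows C5 with a charge of -0.14 e at the reactant end of the path, and then C5 with a charge of -0.19 e at the transition state.

That leaves the energy, the number a chemist wants for planning. Unless something else is named, an energy here is an electronic energy at ωB97M-V/def2-TZVP on geometries from B3LYP-D3(BJ)/def2-SVP in the gas phase, and a barrier is counted from the reactant at its lowest located minimum. Comparing the two sides of the drawing, the calculation has a reaction energy in electronic energy between the separate, relaxed molecules of the two sides at ωB97M-V/def2-TZVP//B3LYP-D3(BJ)/def2-SVP in the gas phase that comes to 4.6 kcal/mol. A continuum medium can be tried on the climb: going from the gas phase to a conductor-like polarizable continuum model of acetonitrile at B3LYP-D3(BJ)/def2-SVP, in electronic energy, lowers the barrier, counted from the reactant at its lowest located minimum, by 2.9 kcal/mol. With the other medium on offer, going from the gas phase to a conductor-like polarizable continuum model of toluene at B3LYP-D3(BJ)/def2-SVP, in electronic energy, lowers the barrier, counted from the reactant at its lowest located minimum, by 1.6 kcal/mol. On the geometries optimised at B3LYP-D3(BJ)/def2-SVP, the saddle point's and those of the minima on both sides, the barrier in electronic energy above the reactant at its lowest located minimum in the gas phase comes to 26.1 kcal/mol at B3LYP-D3(BJ)/def2-SVP, 20.2 kcal/mol at M06-2X/6-31G(d), 21.4 kcal/mol at M06-2X/def2-TZVP, 23.1 kcal/mol at ωB97X-D/def2-SVP and 22.5 kcal/mol at ωB97M-V/def2-TZVP. The blind forecast of 17.0 kcal/mol for the barrier in electronic energy above the reactant at its lowest located minimum at ωB97M-V/def2-TZVP//B3LYP-D3(BJ)/def2-SVP in the gas phase came out 5.5 kcal/mol too low.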